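`C[C:8]#[C:3]C.FC(F)O[BH:7]OC(F)F>>C/[C:8](=[CH:3]\C)[B:7](OC(F)F)OC(F)F`

`C[C:8]#[C:3]C.c1coc(O[BH:7]Oc2ccco2)c1>>C/[C:8](=[CH:3]\C)[B:7](Oc1ccco1)Oc1ccco1`

The two reactions drawn here belong to one class: read from left to right, each is a hydroboration of an alkyne by a free monomeric borane, boron and hydrogen adding to one side over four centres.

Both reactions start from the same alkyne, a chain of four carbons in which the triple bond C8-C3 carries one methyl group on each of its two atoms. The partner in both is a borane whose boron atom B7 bears one hydrogen, H7, and two oxygen atoms. The same bonds change in both reactions: the C8-B7 bond forms, the C3-H7 bond forms, and the B7-H7 bond breaks. C8-C3 goes from a triple bond to a double bond. The two oxygen atoms stay on B7, and neither boron-oxygen bond forms or breaks.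

The one group that is changed stands twice in each borane, once on each oxygen atom. In the difluoromethyl member it is a difluoromethyl group, a carbon bearing two fluorine atoms and one hydrogen. In the 2-furyl member it is a 2-furyl group, a five-membered ring of four carbons and one oxygen, attached through the ring carbon next to the ring oxygen. The group sits further off from the reacting atoms: B7 is the reacting atom, the oxygen is its neighbour, and the group is attached to that oxygen. Each product is an alkene: C8 bears B7 and a methyl group, C3 bears the former H7 and a methyl group, and the two methyl groups stand on one side of the double bond, with B7 and H7 on the other.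

Gaps of 1.0 kcal/mol or less are left uncalled; the zero of both barriers is the separated molecules; no structure is optimised anew for either level: the geometries are those of B3LYP-D3(BJ)/def2-SVP; the numbers compared are electronic energies in the gas phase.

At M06-2X/def2-TZVP the calculation gives 17.4 kcal/mol for the difluoromethyl member and 21.4 kcal/mol for the 2-furyl member; the gap is 4.0 kcal/mol, and the lower barrier is the difluoromethyl member's.

The difluoromethyl member comes to a barrier of 15.5 kcal/mol at ωB97M-V/def2-TZVP, the 2-furyl member to one of 19.1 kcal/mol: the difluoromethyl member has the lower barrier, by 3.6 kcal/mol.

The difluoromethyl member's barrier moves by -1.9 kcal/mol from M06-2X/def2-TZVP to ωB97M-V/def2-TZVP, the 2-furyl member's by -2.3 kcal/mol; the gap between the two, counted as the 2-furyl member's barrier less the difluoromethyl member's, changes from +4.0 kcal/mol to +3.6 kcal/mol, by 0.4 kcal/mol.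

Across 44 counted pairs of 38 reactions in this class, the same change of level moves a barrier by 0.3 kcal/mol in the median and a pair's gap by 0.2 kcal/mol, sizes without sign; eight of ten gaps move by 0.4 kcal/mol or less; of the 26 pairs whose gap is called at M06-2X/def2-TZVP, the order at ωB97M-V/def2-TZVP is the same in 23, the reverse in none and too close to call in 3; this pair is one of those counted.

For a further pair of this class, the gap at ωB97M-V/def2-TZVP is usually found within 0.4 kcal/mol of the gap at M06-2X/def2-TZVP; a single barrier moves further, though by less than twice as much: 0.3 kcal/mol in the median against 0.2 kcal/mol; what is counted is what the change of level does to a pair's gap, not the error of either level.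

Here the gap moves by 0.4 kcal/mol, which is within the allowance of 0.4 kcal/mol; and the order stands: the lower barrier is the difluoromethyl member's at M06-2X/def2-TZVP and at ωB97M-V/def2-TZVP.

How often such an estimate holds was counted on some computed cases of the class; for further cases it may hold less often.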